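Let us start, as always, with what is drawn. The reactant is `O[C@H:9]1[C@H:5]2[C@H]3C[C@@H:2]1[N:4]32`, a compact cage in which the nitrogen N4 is bonded to three ring carbons. Look at the four labelled atoms. C9 carries the hydroxyl group and is bonded to both C5 and C2. C5 and C2 are each bonded to N4. So C9, C5, N4 and C2 make up a four-membered ring inside the cage. The unlabelled stereocentre is attached to N4 and C5, and a methylene group links it to C2.

Now the product, `O/[CH:9]=[CH:5]/[C@H]1C[CH:2]=[N:4]1`. What has gone? C9-C2 breaks and C5-N4 breaks, the two opposite sides of that small ring. What remains of it? C9-C5 rises to a double bond, with the hydroxyl group still on C9, and C2-N4 rises to a double bond as well. The stereocentre, the methylene group, C2 and N4 are left as a four-membered ring, and the new alkene hangs from the stereocentre. In the whole reaction, `O[C@H:9]1[C@H:5]2[C@H]3C[C@@H:2]1[N:4]32>>O/[CH:9]=[CH:5]/[C@H]1C[CH:2]=[N:4]1`, the reacting atoms form a ring of four atoms at the transition state.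

That leaves you with questions that a drawing cannot answer. How high is the barrier? Where on the path does the transition state lie? How do the two breaking bonds stand relative to each other there? Do the bonds change in one go or in separate episodes?

Two conventions, then we walk. For the energies, the level is B3LYP-D3(BJ)/def2-SVP in the gas phase and the energies are given in electronic energy, unless something else is named; a barrier is counted from the minimum at the reactant end of the path. For the bonds, bond orders are Wiberg bond orders in the IAO basis.

Begin at the reactant end and keep your eye on the two sides of the small ring that have to open. 3% into the stretch of the path in which the bonds change, the electronic energy at B3LYP-D3(BJ)/def2-SVP in the gas phase stands at 15.3 kcal/mol above the minimum at the reactant end of the path; C9-C2 is 1.62 Å long (bond order 0.92), C5-N4 is 1.72 Å long (0.86).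

Move on along the path and ask where the top is. The calculation finds that the transition state lies at 49% of the stretch of the path in which the bonds change. What does the molecule look like there? 49% into the stretch of the path in which the bonds change, the electronic energy at B3LYP-D3(BJ)/def2-SVP in the gas phase stands at 44.7 kcal/mol above the minimum at the reactant end of the path; C9-C2 is 1.97 Å long (bond order 0.52), C5-N4 is 2.07 Å long (0.49). As for the two bonds against each other, C5-N4 and C9-C2 are about equally far along at the transition state. You can also ask of each bond where its own midpoint falls: C9-C2 reaches half of its change at 52% of the stretch of the path in which the bonds change, and C5-N4 reaches half of its change at 50% of that stretch. On the character of the saddle point, judged by how far the bond changes have come, the transition state is central. And on the number of episodes, along the path the bonds change in one stage.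

How high is the top, then? The path's own answer is a 44.7 kcal/mol barrier in electronic energy above the minimum at the reactant end of the path at B3LYP-D3(BJ)/def2-SVP in the gas phase. Single-point energies on the same geometries yield a 49.4 kcal/mol barrier in electronic energy above the minimum at the reactant end of the path at ωB97M-V/def2-TZVP//B3LYP-D3(BJ)/def2-SVP in the gas phase.

Now go over the top and on toward the product end. What is there to look at? The same two distances again, and what is left of the bond orders between the atoms that used to be neighbours in the small ring. 97% into the stretch of the path in which the bonds change, the electronic energy at B3LYP-D3(BJ)/def2-SVP in the gas phase stands at 17.8 kcal/mol above the minimum at the reactant end of the path; C9-C2 is 2.45 Å long (bond order 0.05), C5-N4 is 2.30 Å long (0.07).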